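On seeing the structures, the forecaster thought of a six-atom reorganisation in which the three-membered ring's carbon-carbon bond would play the part that a double bond plays elsewhere. Let us put the structures on the board ourselves. The reactant is `[H]/[N:8]=[C:1](/C)[O:7][CH:3]1[CH2:2][CH2:5]1`, the product `C[C:1]([NH:8][CH2:2][CH:3]=[CH2:5])=[O:7]`. In the reactant O7 joins C1 to the ring carbon C3, and C3, C2 and C5 make up the three-membered ring. In the product N8 carries the methylene C2, and the ring is gone. We can read the changes off the drawing: N8-C2 forms, C2-C5 breaks, O7-C3 breaks. The reacting atoms C1, O7, C3, C5, C2 and N8 are six, and at the saddle point they form a ring of six atoms.

How high did the forecaster put the barrier? The forecaster reasoned that opening the small ring and making an amide should pull strongly toward the product. Against that, the forecaster argued that the ring bond would be a poorer electron donor than a true alkene. It reasoned that bringing N8 to C2 while the ring opens would be geometrically awkward, and that O7 would have to leave C3 with little assistance. The barrier should therefore stand above that of an ordinary rearrangement of this kind, in the forecaster's view.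

What about the lengths? The forecaster expected the carbon-oxygen bond to be substantially stretched at the transition state, and it expected the ring bond to be lengthened somewhat further than that. On the look of the transition state, the forecaster judged that the breaking and forming would be about evenly advanced, and that the stiff geometry would offset the pull toward the product. It concluded that the transition state would be central.

Now we turn to the calculation.

The energies at B97-D3/def2-mSVP are electronic energies in the gas phase, each side as the set optimised it: the energies and the saddle point come from the data set of Grambow, Pattanaik and Green, which checked that the motion of the imaginary mode fits the bonds that change and reports no path followed down from the saddle point. Ours, at B3LYP-D3(BJ)/def2-SVP on the set's geometries, are the bond orders (Wiberg, IAO basis), the IAO charges and any energy named at that level.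

We begin with the geometry of the six-atom ring. The calculation gives 2.31 Å for N8-C2 and 2.18 Å for C2-C5 and 1.78 Å for O7-C3 at the transition state. For the two breaking bonds we set the reactant beside this: the calculation gives a C2-C5 distance of 1.52 Å in the reactant and an O7-C3 distance of 1.42 Å. For the forming bond we set the product beside it, where the calculation gives an N8-C2 distance of 1.46 Å in the product.

The bond orders describe the same picture in another currency. On the two breaking bonds: the bond order of C2-C5 at the transition state, 0.47, and that of O7-C3, 0.49, are about the same. For the forming bond the calculation gives a bond order of 0.26 for N8-C2 at the transition state. In shares of the change: C2-C5 stands at 53% of its change in bond order, and N8-C2 stands at 26% of its change in bond order. On these two bonds: C2-C5 is further along than N8-C2 at the transition state. The breaking and forming are thus less evenly advanced than the forecaster expected, with the breaking ahead. Across the three: on average the three forming and breaking bonds stand at 42% of their change in bond order at the transition state. The calculation also gives a synchronicity of 0.80 at the transition state.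

The charges are worth a glance at the leaving oxygen. The calculation gives -0.35 e on O7 in the reactant and -0.45 e on O7 at the transition state.

Then the energies. The calculation gives a 50.1 kcal/mol barrier above the reactant. For the step as a whole it gives a reaction energy of -24.8 kcal/mol. For the way back it gives a 74.9 kcal/mol reverse barrier above the product.

We can now go through the items one by one. On the barrier: the blind forecast of 38.0 kcal/mol for the barrier came out 12.1 kcal/mol too low. On the ring bond: the blind forecast of 2.10 Å for C2-C5 at the transition state came out 0.08 Å too short, which counts as a hit. On the carbon-oxygen bond: the forecast of 1.98 Å for O7-C3 came out 0.20 Å too long. On the position of the saddle point: the blind forecast that the transition state would be central holds: the transition state is central.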